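`O=c1o[cH:4][c:1](C(F)(F)F)[cH:2][cH:5]1.C[C:7]#[C:8]C(F)(F)F>>C[C:7]1=[C:8](C(F)(F)F)[C@@H:5]2C(=O)O[C@H:4]1[C:1](C(F)(F)F)=[CH:2]2`

`O=c1o[cH:4][c:1](C(F)(F)F)[cH:2][cH:5]1.C[C:7]#[C:8]Br>>C[C:7]1=[C:8](Br)[C@@H:5]2C(=O)O[C@H:4]1[C:1](C(F)(F)F)=[CH:2]2`

One class holds both reactions shown: taken from left to right as drawn, either one is a Diels-Alder reaction of a 2-pyrone with an alkyne.

The trifluoromethyl member and the bromo member start from one and the same pyrone, `O=c1[cH:5][cH:2][c:1](C(F)(F)F)[cH:4]o1`, with a trifluoromethyl group on C1 and the ring oxygen bonded to C4. Beside it on the left-hand side stands an alkyne with a methyl group on C7 and a triple bond between C7 and C8. In the trifluoromethyl member this alkyne is `C[C:7]#[C:8]C(F)(F)F`, with a trifluoromethyl group on C8; in the bromo member it is `C[C:7]#[C:8]Br`, with a bromine atom on C8. This group on C8 is the one change from member to member, and it sits directly on an atom whose bonds change. The right-hand side holds one molecule in each reaction: `C[C:7]1=[C:8](C(F)(F)F)[C@H:5]2[CH:2]=[C:1](C(F)(F)F)[C@@H:4]1OC2=O` for the trifluoromethyl member and `C[C:7]1=[C:8](Br)[C@H:5]2[CH:2]=[C:1](C(F)(F)F)[C@@H:4]1OC2=O` for the bromo member. Each is bicyclic, a six-membered ring of carbon atoms spanned by a bridge of the ring oxygen and the carbonyl carbon. The bonds that the right-hand side has and the left-hand side has not are C5-C8 and C4-C7, and no bond is gone outright. C8-C7 is a double bond on the right-hand side, C5-C2 and C1-C4 each drop to a single bond, and C2-C1 rises to a double bond. On the right-hand side the changed group still stands on C8, now a ring atom and one end of the new bond C5-C8.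

Only the level changes; the reaction energies stay electronic and in the gas phase; for both members the reaction energy is taken between the separate, relaxed molecules of the two sides, right-hand side less left-hand side; two reaction energies within 1.0 kcal/mol of each other are too close to call; otherwise the more negative one is named as the lower; the same structures, those optimised at B3LYP-D3(BJ)/def2-SVP, are used at both levels.

At B3LYP-D3(BJ)/def2-SVP the reaction energy of the trifluoromethyl member is -41.0 kcal/mol and that of the bromo member -43.2 kcal/mol: the bromo member is lower in reaction energy by 2.2 kcal/mol.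

At B3LYP-D3(BJ)/def2-TZVP the trifluoromethyl member shows a reaction energy of -32.9 kcal/mol, the bromo member one of -37.0 kcal/mol: the bromo member is lower in reaction energy by 4.1 kcal/mol.

Run the bromo member's reaction forwards and the trifluoromethyl member's backwards, on paper: the energy of that exchange is the bromo member's reaction energy less the trifluoromethyl member's.

From B3LYP-D3(BJ)/def2-SVP to B3LYP-D3(BJ)/def2-TZVP, +8.1 kcal/mol is the shift of the trifluoromethyl member's reaction energy and +6.2 kcal/mol that of the bromo member's; the difference reads -2.2 kcal/mol at B3LYP-D3(BJ)/def2-SVP and -4.1 kcal/mol at B3LYP-D3(BJ)/def2-TZVP and so changes by 1.9 kcal/mol.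

Within the class (533 counted pairs from 315 reactions), signs aside, the median is 7.0 kcal/mol for a reaction energy's shift and 0.5 kcal/mol for a difference's change, and 1.0 kcal/mol bounds the change in eight pairs out of ten; for the 414 pairs that can be ranked at B3LYP-D3(BJ)/def2-SVP, the ranking at B3LYP-D3(BJ)/def2-TZVP is the same in 377, reversed in none and too close to call in 37; that count includes this pair.

Looking ahead to the next pair of this class, the difference at B3LYP-D3(BJ)/def2-SVP is kept as the estimate at B3LYP-D3(BJ)/def2-TZVP, with 1.0 kcal/mol either way covering eight cases out of ten; of the 414 ranked pairs the ranking survives in 377; single reaction energies are shifted at least twice as much, 7.0 kcal/mol against 0.5 kcal/mol in the median; the counts compare one setting with the other and give no verdict on either level.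

Carried over unchanged, this pair's difference would be off by 1.9 kcal/mol, outside the 1.0 kcal/mol allowed; the bromo member stays the lower member, at B3LYP-D3(BJ)/def2-SVP and at B3LYP-D3(BJ)/def2-TZVP.

How often such an estimate holds was counted on some computed cases of the class; for further cases it may hold less often.

On the same geometries the more reliable ωB97M-V/def2-TZVP gives reaction energies of -42.6 kcal/mol for the trifluoromethyl member and -45.2 kcal/mol for the bromo member.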